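Look at the step as drawn, class: `CC(=O)[C:4]1=[CH:6][CH2:5][CH2:1][CH:8]=[C:10]1C.[CH:3]#[CH:11]>>CC(=O)[c:4]1[cH:6][cH:5][cH:1][cH:8][c:10]1C.[CH2:3]=[CH2:11]`. Here, partner A is `CC(=O)[C:4]1=[CH:6][CH2:5][CH2:1][CH:8]=[C:10]1C`, which bears C1, H5, C4, C5, C6, C8, C10 and H1, and partner B is `[CH:3]#[CH:11]`, which bears C3 and C11.

Start with the ring of partner A. C5 and C1 are neighbouring ring carbons, each a methylene, and they carry the two hydrogens that move, H5 and H1. C5 is bonded to C6 and C1 to C8. C6 is double-bonded to C4, which bears the acetyl group, and C8 is double-bonded to C10, which bears the methyl group. Neither group sits on a carbon that loses a hydrogen. Partner B has no substituents at all: C3 and C11 carry one hydrogen each, with the triple bond between them.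

The step drawn here, read from left to right, is a transfer of two hydrogens from a cyclohexadiene to an alkyne, drawn as one step.

Which bonds must change? H5-C5 and C1-H1 break, H5-C3 and H1-C11 form, and C3-C11 drops to a double bond. The ring of partner A ends up as a benzene ring. So what can you ask? Do the two hydrogens move in one go, or does one travel while the other waits? And how far have they got at the saddle point?

Before you answer, note that bond orders are Wiberg bond orders in the IAO basis and charges are IAO charges, at B3LYP-D3(BJ)/def2-SVP. What do the bonds do along the path? Along the path H5-C3 and H1-C11 change together, and along the path H5-C5 and C1-H1 change together. You can see this in the geometry. The two hydrogens start from H5-C5 at 1.11 Å at the reactant end of the path and C1-H1 at 1.10 Å. The optimised saddle point has H5-C3 at 1.51 Å and H1-C11 at 1.53 Å and H5-C5 at 1.26 Å and C1-H1 at 1.24 Å at the transition state.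

How far has the change gone? The four forming and breaking bonds have made 34% of their change in bond order on average, and the transition state is early.

Does charge pass between the partners? Partner A has given up 0.10 e of charge at the transition state, and partner B has taken up 0.10 e of charge at the transition state.

Now for the energies: unless the sentence names something else, read every energy as free energy (harmonic, 1 M) at ωB97M-V/def2-TZVP on geometries from B3LYP-D3(BJ)/def2-SVP in the gas phase and every barrier as measured from the complex of the two partners. What does it cost to bend each partner into shape? The electronic distortion energy of partner A at B3LYP-D3(BJ)/def2-SVP in the gas phase, 23.6 kcal/mol, is larger than that of partner B, 13.4 kcal/mol.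

How high is the barrier? The climb comes out as a barrier of 37.7 kcal/mol above the complex of the two partners, in free energy (harmonic, 1 M) at ωB97M-V/def2-TZVP//B3LYP-D3(BJ)/def2-SVP in the gas phase.

And where does the step end? It ends with a reaction energy of -47.8 kcal/mol between the minima at the two ends of the path, in free energy (harmonic, 1 M) at ωB97M-V/def2-TZVP//B3LYP-D3(BJ)/def2-SVP in the gas phase.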